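Study note, starting with what hangs on the reacting atoms in `N#CC[C:1](CC#N)=[S+:5][O-:4].C[C:2]#[CH:3]>>C[C:2]1=[CH:3][O:4][S:5][C:1]1(CC#N)CC#N`: two cyanomethyl groups on C1, a methyl group on C2, a hydrogen on C3. The step drawn here, read from left to right, is a 1,3-dipolar cycloaddition of a sulfine (a thiocarbonyl oxide) to an alkyne. The left side has two molecules. In the sulfine `N#CC[C:1](CC#N)=[S+:5][O-:4]`, C1 is double-bonded to S5, S5 carries the formal plus charge, and O4, singly bonded to S5, carries the formal minus charge. The alkyne `[CH:3]#[C:2]C` has its triple bond between C2 and C3, with C3 as the terminal carbon of the chain. The right side has one molecule, `C[C:2]1=[CH:3][O:4][S:5][C:1]1(CC#N)CC#N`, a ring of five atoms with no formal charges left on S5 or O4. Both partners have two different reacting ends, and the drawing pairs them one way: C1 with the methyl-bearing C2, O4 with the hydrogen-bearing C3. That gives the two new bonds, C1-C2 and O4-C3. No drawn bond is gone altogether. C1-S5 drops to a single bond, and C2-C3, triple on the left, is a double bond on the right. The two cyanomethyl groups end up on a ring carbon, C1, whose neighbour across the new bond is C2. The two reaction energies told here are taken between the separate, relaxed molecules of the two sides, as the product side's energy less the reactant side's; the class is one in which two molecules become one; everything here is at B3LYP-D3(BJ)/def2-SVP in the gas phase, the geometries and harmonic frequencies too; each species counts as an ideal gas at 1 atm, 298.15 K. A correction of +17.0 kcal/mol leads from this step's reaction energy of -62.9 kcal/mol in electronic energy to -45.9 kcal/mol in free energy. By itself the entropy term is +13.8 kcal/mol: of two molecules' translation and rotation only one molecule's is left in the product; beside the entropy term stands +3.2 kcal/mol of zero-point energy and thermal enthalpy. Whatever the class, over 22,021 computed steps in which two molecules become one, the largest with 28 non-hydrogen atoms, +18.1 kcal/mol is the median correction, and from +16.1 kcal/mol to +19.7 kcal/mol lie four in five; so a step of no known class is estimated by its electronic reaction energy plus 18.1 kcal/mol, with 2.0 kcal/mol as the margin. That count is mostly of cycloadditions, though, and a whole class of any kind can lie outside its margin, often at about 15 kcal/mol. In this class by itself 679 steps are counted: a median correction of +17.8 kcal/mol, with four in five from +16.3 kcal/mol to +19.2 kcal/mol; this step's own correction lies inside that range. The reaction energy in free energy of a further step of this class is estimated by its electronic reaction energy plus 17.8 kcal/mol, the margin being 1.5 kcal/mol, that range's farthest reach from its median; it is the correction's spread that the margin measures: how accurate the reaction energy is at this level is another matter. Worked on this step, the rule by the count of molecules gives -44.8 kcal/mol; computed: -45.9 kcal/mol; 1.1 kcal/mol apart, inside the count's margin of 2.0 kcal/mol. With the class known, -62.9 kcal/mol plus 17.8 kcal/mol comes to -45.1 kcal/mol, which leaves 0.8 kcal/mol to the computed -45.9 kcal/mol, inside the class's margin of 1.5 kcal/mol; of the two the class's rule lands nearer. Oxidised sulfur needs a larger basis than def2-SVP. This step's electronic reaction energy is better taken from ωB97M-V/def2-TZVP, which on the same geometries gives -51.7 kcal/mol.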